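`N#C[C:1]1=[C:11](C#N)[C@@H:5]2[CH2:10][CH2:3][C@H:2]1[CH:8]=[C:4]2c1cccnc1`

Let us begin with what sits around the reacting atoms on the board. C2 and C5 are the two bridgeheads, and each carries one hydrogen. C2 has as neighbours C1, which bears a cyano group, and C8, a plain methine. C5 has as neighbours C11, which bears the other cyano group, and C4, which bears the pyridyl ring. C8 and C4 share a double bond, and so do C1 and C11. The bridge between C2 and C5 is made of two plain methylene carbons, with C3 on C2 and C10 on C5. Written out in full, the step is `N#C[C:1]1=[C:11](C#N)[C@@H:5]2[CH2:10][CH2:3][C@H:2]1[CH:8]=[C:4]2c1cccnc1>>N#C[c:1]1[c:11](C#N)[cH:5][c:4](-c2cccnc2)[cH:8][cH:2]1.[CH2:10]=[CH2:3]`.

The step drawn here, read from left to right, is a retro-Diels-Alder loss of an alkene from a bicyclooctadiene to an arene.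

C5-C10 and C2-C3 are the two bonds that break. C3 and C10 leave as ethylene, and the ring that stays behind is an arene with both cyano groups and the pyridyl ring still in place.

What should we look for? The arene that forms should keep the barrier down. The forecaster reasoned that the two cyano groups would also lower the cost of breaking the bonds. It thought the pyridyl ring on C4 would stabilise the C5 side somewhat more (probably a mistake, since conjugation through the C4-C8 double bond favours the C2 side), so it expected C5-C10 to lengthen ahead of C2-C3. The forecaster expected a strongly exothermic step, so it reasoned that the transition state should be early. The path should pass through one transition state in a single stage.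

We need a common measure for the walk along the path. Barriers are counted from the minimum at the reactant end of the path; unless something else is named they are given in electronic energy, in the gas phase, at B3LYP-D3(BJ)/def2-SVP. The bond orders are of Wiberg's kind, in the IAO basis and the charges are IAO charges.

Now the path itself, starting from the reactant end. We keep our eyes on C5-C10 and C2-C3: at 27% of the stretch of the path in which the bonds change the electronic energy at B3LYP-D3(BJ)/def2-SVP in the gas phase is 25.1 kcal/mol above the minimum at the reactant end of the path, with C5-C10 at 1.91 Å (bond order 0.72), C2-C3 at 1.95 Å (0.69).

Where does the transition state lie? The transition state comes at 46% of the stretch of the path in which the bonds change. The climb to that point comes out as a barrier of 30.9 kcal/mol in electronic energy above the minimum at the reactant end of the path at B3LYP-D3(BJ)/def2-SVP in the gas phase. Beside it we write a barrier of 36.7 kcal/mol in electronic energy above the minimum at the reactant end of the path at ωB97M-V/def2-TZVP//B3LYP-D3(BJ)/def2-SVP in the gas phase.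

The blind forecast of 30.0 kcal/mol for the barrier in electronic energy above the minimum at the reactant end of the path at B3LYP-D3(BJ)/def2-SVP in the gas phase lies 0.9 kcal/mol under the calculated value and counts as a hit.

Now for the place of the saddle point among the bond changes. The blind forecast that the transition state would be early does not hold: judged by how far the bond changes have come, the transition state is central.

Do C5-C10 and C2-C3 change together, or one after the other? The forecast that C5-C10 would change before C2-C3 along the path does not hold: along the path C2-C3 and C5-C10 change together. C5-C10 is half changed at 45% of the stretch of the path in which the bonds change, and C2-C3 is half changed at 43% of that stretch.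

On the shape of the whole path, the blind forecast that the path would run in one stage holds: the path has a single stage.

Next we look again at C5-C10 and C2-C3: at 95% of the stretch of the path in which the bonds change the electronic energy at B3LYP-D3(BJ)/def2-SVP in the gas phase is 14.1 kcal/mol above the minimum at the reactant end of the path, with C5-C10 at 2.58 Å (bond order 0.07), C2-C3 at 2.60 Å (0.06).

The point at 95% of that stretch is not the path's end: its energy stands 13.8 kcal/mol above the minimum at the product end of the path. The calculation finds a 0.3 kcal/mol reaction energy in electronic energy between the minima at the two ends of the path at B3LYP-D3(BJ)/def2-SVP in the gas phase. At this level and between these minima, the step is about thermoneutral, not strongly exothermic as the forecaster expected.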